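`c1ccc(C[C@H:4]2[CH:7]=[CH:9][CH2:5]2)cc1>>c1ccc(C/[CH:4]=[CH:7]/[CH:9]=[CH2:5])cc1`

`Fc1c(F)c(F)c([C@@H:4]2[CH:7]=[CH:9][CH2:5]2)c(F)c1F>>Fc1c(F)c(F)c(/[CH:4]=[CH:7]/[CH:9]=[CH2:5])c(F)c1F`

As drawn, from left to right, either reaction is an electrocyclic ring opening of a cyclobutene.

The one change between the two structures is the group on C4: benzyl in the benzyl member, pentafluorophenyl in the pentafluorophenyl member. The rest of the drawing is shared. Each reactant is a four-membered carbon ring holding one double bond. Going round it: C4 carries the group and one hydrogen, C5 is a methylene, C9 and C7 each carry one hydrogen, and the double bond joins C7 and C9. The bond changes are the same for both members. C4-C5 breaks, and that is the ring bond between the two saturated carbons. C4-C7 rises to a double bond, C9-C5 rises to a double bond, and C7-C9 drops to a single bond. Note where the group sits: directly on C4, an atom of the breaking bond. In the benzyl member the atom attached to C4 is a methylene carbon, and an unsubstituted phenyl ring is attached to that methylene. In the pentafluorophenyl member a ring carbon is attached straight to C4, and the other five ring carbons each bear a fluorine. Products: open-chain dienes running C4, C7, C9, C5, with C5 now a terminal methylene and the group still on C4, drawn trans to C9 across the C4-C7 double bond.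

The numbers compared are electronic energies at B3LYP-D3(BJ)/def2-SVP; the zero of both barriers is the reactant at its lowest located minimum; no structure is optimised anew in the solvent model: the geometries are the gas-phase ones; at 1.0 kcal/mol or less a gap counts as too close to call.

The benzyl member comes to a barrier of 33.4 kcal/mol in the gas phase, the pentafluorophenyl member to one of 28.2 kcal/mol; between the two lies a gap of 5.2 kcal/mol, the pentafluorophenyl member being the lower.

In a conductor-like polarizable continuum model of toluene one finds a barrier of 33.2 kcal/mol for the benzyl member and of 28.3 kcal/mol for the pentafluorophenyl member; the pentafluorophenyl member's is the lower by 4.9 kcal/mol.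

Going from the gas phase to the conductor-like model of toluene, the barrier of the benzyl member moves by -0.2 kcal/mol, that of the pentafluorophenyl member by +0.1 kcal/mol; the gap between the two, counted as the pentafluorophenyl member's barrier less the benzyl member's, changes from -5.2 kcal/mol to -4.9 kcal/mol, by 0.3 kcal/mol.

Over 177 counted pairs, made of 120 reactions of this class, the sizes of the moves have these medians: 0.1 kcal/mol for a barrier, 0.1 kcal/mol for a gap; for eight of ten gaps the move is 0.2 kcal/mol or less; among the 110 pairs with a called gap in the gas phase the order is the same in the conductor-like model of toluene for 108, the other way round for none and too close to call for 2; the count holds this pair too.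

Turning to a further pair of the class, the gap in the gas phase stands for the gap in the conductor-like model of toluene, give or take 0.2 kcal/mol in eight cases of ten; a barrier by itself moves by 0.1 kcal/mol in the median, no further than a gap (0.1 kcal/mol); these numbers are on the change of medium alone, not on how true the continuum model is.

The gap of this pair moves by 0.3 kcal/mol, which lies beyond the 0.2 kcal/mol of eight in ten; the pair's order holds: the pentafluorophenyl member has the lower barrier in the gas phase and in the conductor-like model of toluene.

How often such an estimate holds was counted on some computed cases of the class; for further cases it may hold less often.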